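Faced with `c1coc(C/[C:5](=[O+:2]/[O-:6])[CH2:3]c2ncco2)n1>>c1coc(C/[C:5]([O:2][OH:6])=[CH:3]/c2ncco2)n1`, the forecaster thought first of the end oxygen O6 reaching back to H3 on C3. The step drawn here, read from left to right, is a 1,4-shift of a hydrogen from the syn alkyl group of a carbonyl oxide to its end oxygen.

In the reactant `[O-:6][O+:2]=[C:5](Cc1ncco1)[CH2:3]c1ncco1`, C5 is double-bonded to O2, O2 bears the positive formal charge and O6 the negative one. Two methylene groups stand on C5, each bearing an oxazole ring, and C3 is one of these methylene carbons, with H3 as one of its hydrogens. The product `[OH:6][O:2]/[C:5](=[CH:3]\c1ncco1)Cc1ncco1` has a hydroperoxy group on C5 and an oxazole ring on the alkene carbon C3. As drawn, H3-O6 forms and H3-C3 breaks, C3-C5 rises to a double bond and C5-O2 drops to a single bond.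

The forecaster assumed that the cyclic arrangement of C3, C5, O2, O6 and H3 would come naturally to the syn group. It reasoned that closing this ring should cost the step no great penalty. The forecaster reasoned that the oxazole ring on C3 would weaken H3-C3 in the manner of a benzylic bond. It also thought that the new double bond C3-C5 would be conjugated with that ring in the product. Both effects should bring the barrier down from that of a simple dialkyl carbonyl oxide. The forecaster thought that the oxazole ring of the other substituent on C5 might offer weak dipolar stabilization to the charge-separated reactant. That should offset a slight part of the gain. The forecaster concluded that the barrier would lie somewhat below the value for the simple dialkyl case.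

A transfer from carbon to oxygen in a moderately downhill step should put H3 close to midway. The forecaster expected H3-C3 to be clearly stretched beyond a normal bond to carbon and H3-O6 to be still somewhat elongated. It argued that the stronger character of the breaking bond would be offset by the downhill direction of the step. The transition state should therefore sit near the center, with H3 slightly closer to O6 than a symmetric placement would give.

For the calculation that now begins, the level is ωB97M-V/def2-TZVP//B3LYP-D3(BJ)/def2-SVP in the gas phase and the energies are given in electronic energy, unless something else is named; a barrier is counted from the reactant at its lowest located minimum. How high is the climb? The continuum media enter first. Going from the gas phase to the SMD (solvation model based on density) continuum model of acetonitrile at B3LYP-D3(BJ)/def2-SVP, in electronic energy, moves the barrier, counted from the reactant at its lowest located minimum, by 0.3 kcal/mol, which counts as about the same. Going from the gas phase to the SMD (solvation model based on density) continuum model of toluene at B3LYP-D3(BJ)/def2-SVP, in electronic energy, moves the barrier, counted from the reactant at its lowest located minimum, by 0.3 kcal/mol, which counts as about the same. For the climb itself, on the geometries optimised at B3LYP-D3(BJ)/def2-SVP, the saddle point's and those of the minima on both sides, the barrier in electronic energy above the reactant at its lowest located minimum in the gas phase comes to 20.1 kcal/mol at B3LYP-D3(BJ)/def2-SVP, 22.5 kcal/mol at B3LYP-D3(BJ)/6-31G(d), 22.0 kcal/mol at M06-2X/6-311+G(d,p), 19.0 kcal/mol at PBE0-D3(BJ)/def2-TZVP and 20.4 kcal/mol at ωB97M-V/def2-TZVP. The blind forecast of 15.5 kcal/mol for the barrier in electronic energy above the reactant at its lowest located minimum at ωB97M-V/def2-TZVP//B3LYP-D3(BJ)/def2-SVP in the gas phase came out 4.9 kcal/mol too low. Over the whole step the calculation has a -23.3 kcal/mol reaction energy in electronic energy between the separate, relaxed molecules of the two sides at ωB97M-V/def2-TZVP//B3LYP-D3(BJ)/def2-SVP in the gas phase.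

The saddle point between the two sides has a single imaginary frequency of 1531i cm-1, and the path runs in one stage. Of the stretching of the two forming and breaking bonds in the imaginary mode, H3-O6 makes up 58%. The breaking bond comes first in the geometry: the optimised structures have H3-C3 at 1.10 Å at the reactant end of the path and H3-C3 at 1.35 Å at the transition state. The forecast of 1.30 Å for H3-C3 came out 0.05 Å too short, which counts as a hit. The new bond to oxygen appears with H3-O6 at 1.35 Å, on the way to H3-O6 at 0.97 Å at the product end of the path. The blind forecast of 1.27 Å for H3-O6 at the transition state came out 0.08 Å too short, which counts as a hit.

By bond order is meant the Wiberg bond order in the IAO basis, by charge the IAO charge, at B3LYP-D3(BJ)/def2-SVP. The moving hydrogen is held by H3-O6 with a bond order of 0.38 at the transition state and H3-C3 with a bond order of 0.48. In the heavy-atom frame the saddle point has C3-C5 with a bond order of 1.23 and C5-O2 with a bond order of 1.37. The migrating atom carries a charge of 0.20 e on H3 at the reactant end of the path and a charge of 0.26 e on H3 at the transition state. The end oxygen carries a charge of -0.44 e on O6 at the reactant end of the path and a charge of -0.37 e on O6 at the transition state.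

How far have the two bonds come? H3-O6 stands at 43% of its change in bond order, and H3-C3 stands at 47% of its change in bond order. The two forming and breaking bonds have made 45% of their change in bond order on average. At the transition state, H3-C3 and H3-O6 are about equally far along. The blind forecast that the transition state would be central holds: the transition state is central.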